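In `O=[N+]([O-])/[CH:9]=[CH:3]/[O:7][CH2:1][CH:8]=[CH2:6]` the nitro group sits on C9, one end of the double bond C9-C3. The other end, C3, carries the ether oxygen O7, and O7 is tied through the methylene C1 to the vinyl unit C8-C6. The product `O=[N+]([O-])[C@@H:9]([CH2:6][CH:8]=[CH2:1])[CH:3]=[O:7]` keeps the nitro group on C9, now beside an aldehyde at C3 and an allyl chain attached through C6.

Which bonds must change to get there? C9-C6 forms and O7-C1 breaks. C3-O7 rises to a double bond, as does C1-C8. C9-C3 drops to a single bond, and so does C8-C6. The reacting atoms form a ring of six atoms at the transition state, in a chair shape.

How high is the saddle point, and does the answer depend on the kind of energy in which it is quoted? A convention comes ahead of any number: the level is ωB97M-V/def2-TZVP//B3LYP-D3(BJ)/def2-SVP in the gas phase and the energies are given in electronic energy, unless something else is named; a barrier is counted from the reactant at its lowest located minimum. On that footing the calculation finds a 32.6 kcal/mol barrier in electronic energy above the reactant at its lowest located minimum at ωB97M-V/def2-TZVP//B3LYP-D3(BJ)/def2-SVP in the gas phase.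

What does zero-point energy do to it? Zero-point energy is the vibrational energy that a molecule retains even in its lowest vibrational state. With it included, the same saddle point shows a 31.1 kcal/mol barrier in electronic energy with zero-point energy above the reactant at its lowest located minimum at ωB97M-V/def2-TZVP//B3LYP-D3(BJ)/def2-SVP in the gas phase.

What comes with the thermal terms? As for the enthalpy, going from electronic energy to enthalpy at B3LYP-D3(BJ)/def2-SVP in the gas phase lowers the barrier, counted from the reactant at its lowest located minimum, by 1.9 kcal/mol. The computed value is a 30.7 kcal/mol barrier in enthalpy above the reactant at its lowest located minimum at ωB97M-V/def2-TZVP//B3LYP-D3(BJ)/def2-SVP in the gas phase.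

And the free energy? In the harmonic treatment the step has a 32.0 kcal/mol barrier in free energy (harmonic, 1 atm) above the reactant at its lowest located minimum at ωB97M-V/def2-TZVP//B3LYP-D3(BJ)/def2-SVP in the gas phase.

Does the handling of the low modes matter? Treated after Grimme, the step has a 31.7 kcal/mol barrier in free energy (low modes after Grimme, 1 atm) above the reactant at its lowest located minimum at ωB97M-V/def2-TZVP//B3LYP-D3(BJ)/def2-SVP in the gas phase.

Finally, what does the standard state do? With it changed, the optimised structures yield a 31.7 kcal/mol barrier in free energy (low modes after Grimme, 1 M) above the reactant at its lowest located minimum at ωB97M-V/def2-TZVP//B3LYP-D3(BJ)/def2-SVP in the gas phase.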